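The bonds come first, and the step to be read is this one: `[Rh+2:5]<-1<-2<-3<-4([O:2]C(=[O:3])C)(<-[cH]5[cH-]1[cH]2[cH]3[cH]45)<-[n:6]1nc2C(CC(c2[n+]([O-])c1-c1cccc[cH:1]1)(C)C)(C)C>>[Rh+2:5]<-1<-2<-3<-4<-5(<-[O:2]=C([OH:3])C)([c:1]6ccccc6-c6[n:6]5nc5c([n+]6[O-])C(CC5(C)C)(C)C)<-[cH-]5[cH]1[cH]2[cH]4[cH]35`. As drawn, Rh5-C1 and H1-O3 form, and C1-H1 breaks. What happens here is a carbon-hydrogen cleavage at rhodium in which a bound carboxylate takes the hydrogen. At the start Rh5 bears cyclopentadienyl and acetate. The origin of the energies and coordinates is OrbMol v2, which is a neural network potential. Rh5 is also held by N6, a nitrogen of a six-membered triazine ring that carries an oxide on another ring nitrogen and is fused to a five-membered carbon ring bearing methyl groups. A phenyl ring sits on the carbon beside N6, and C1 is the ortho carbon of that phenyl ring, with H1 on it. At the start C1 is within reach of Rh5, a contact that is not drawn. O2 of the acetate holds the metal, and O3 is its free oxygen, the atom that receives H1. After the step, Rh5, C1, N6 and the carbons between them make a five-membered ring, and the acetate has become acetic acid, sitting on Rh5 through O2. The drawing leaves questions open. How far has H1 travelled at the saddle point, and along what line? How does the hold of O2 on the metal fare along the way? What angles does the new ring set around Rh5? C1-H1 is 1.09 Å before the step and 1.27 Å at the saddle. H1-O3 runs from 1.41 Å at the saddle to 0.98 Å after the step. The angle C1-H1-O3 measures 165° in the transition structure. At the transition state Rh5-C1 reads 2.20 Å; it is 2.49 Å before the step and 2.01 Å after the step. Rh5-O2 stands at 2.06 Å at the saddle point, against 2.02 Å before the step and 2.14 Å after the step. The angle O2-Rh5-C1 is 101° in the transition state. At the saddle point the angle N6-Rh5-C1 is 77°, after the step 79°. OrbMol v2 aims to copy ωB97M-V/def2-TZVPD, and a small network trained at this level on like steps corrected the electronic energies. The system carries one positive charge overall, and no counterion was included. Barriers count from the starting minimum, as gas-phase electronic energy. The step passes over a barrier of 5.1 kcal/mol. The barrier rests on a single starting conformer. The barrier is counted from the form with one free carboxylate arm, not from the chelate. The second minimum sits 16.8 kcal/mol below the first. Electronic energies contain no zero-point energy, while a hydrogen moves in this step. This is a single step of the cycle, from a complex taken as already formed.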